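`CO[B:9](OC)[CH2:7][C:5]#[C:6]C(F)(F)F.C[CH:3]=[O:8]>>CO[B:9](OC)[O:8][C@@H:3](C)[C:6](C(F)(F)F)=[C:5]=[CH2:7]` is the trifluoromethyl member and `CO[B:9](OC)[CH2:7][C:5]#[C:6]c1ncco1.C[CH:3]=[O:8]>>CO[B:9](OC)[O:8][C@H:3](C)[C:6](c1ncco1)=[C:5]=[CH2:7]` is the oxazol-2-yl member. One class holds both reactions shown: taken from left to right as drawn, either one is a propargylboration of an aldehyde, in which the far end of the triple bond takes the carbonyl carbon over a ring of six.

Same in both: the aldehyde partner on the left, with a methyl group and O8 on C3, and the dimethoxyboryl end of the other partner, where boron B9 carries two methoxy groups and is bonded to the methylene carbon C7. C7 is bonded to C5, and C5 is joined to C6 by the triple bond. Each left-hand side is two separate molecules. Each right-hand side is one molecule: B9 now carries three oxygens, and C7, C5 and C6 form an allene with C7 as its methylene end.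

The bond changes are the same in both reactions. C6-C3 forms, and B9-O8 forms. C7-B9 breaks. O8-C3 drops to a single bond. C5-C7 rises to a double bond. C6-C5 is a triple bond on the left and a double bond on the right.

The one group that differs is the group on C6. It is a trifluoromethyl group in the trifluoromethyl member. In the oxazol-2-yl member it is an oxazol-2-yl group, a five-membered ring attached through the carbon between its nitrogen and oxygen. On the left, this group stands directly on C6, the end of the triple bond away from C7. On the right, it stands directly on C6 as well, the allene carbon bonded to C3. On both sides it sits on an atom whose bonds change.

The four reaction energies are computed at B3LYP-D3(BJ)/def2-SVP for the gas phase; right-hand side less left-hand side, taken between the separate, relaxed molecules of the two sides: that is either member's reaction energy; lower means further towards the negative; at 1.0 kcal/mol or less apart, two reaction energies are too close to call; the structures of reactants and products were optimised once, at B3LYP-D3(BJ)/def2-SVP, and their harmonic frequencies come from that level too; free energy is meant at 298.15 K, with each molecule as an ideal gas at 1 atm; both reactions join two molecules into one; the entropy lost with the free motion of two molecules enters only the free energy, with a plus sign. The trifluoromethyl member's reaction energy in electronic energy amounts to -50.3 kcal/mol, the oxazol-2-yl member's to -47.8 kcal/mol: a difference of 2.5 kcal/mol, and the trifluoromethyl member lies lower. For the reaction energy in free energy the calculation returns -33.6 kcal/mol for the trifluoromethyl member and -31.4 kcal/mol for the oxazol-2-yl member; the difference comes to 2.2 kcal/mol, and the lower value belongs to the trifluoromethyl member. The oxazol-2-yl member's reaction energy less the trifluoromethyl member's equals the energy of an exchange on paper, in which the oxazol-2-yl member's reaction runs forwards and the trifluoromethyl member's backwards. The shifts from electronic energy to free energy are +16.7 kcal/mol (the trifluoromethyl member) and +16.4 kcal/mol (the oxazol-2-yl member); the difference reads +2.5 kcal/mol in electronic energy and +2.2 kcal/mol in free energy and so changes by 0.3 kcal/mol. For this class the count runs over 37 pairs, which draw on 41 reactions: a pair's difference changes by a median of 1.0 kcal/mol, against 16.4 kcal/mol for a reaction energy alone, both as sizes; in eight pairs out of ten the change is 1.3 kcal/mol or less; a lower member is named in electronic energy in 26 pairs; in free energy that member stays lower in 23, gives way in none, and the call is too close in 3; this pair was itself counted for the class. For a pair of the class that was not counted, the difference in electronic energy serves as the estimate in free energy, to within 1.3 kcal/mol eight times out of ten; of the 26 ranked pairs the ranking survives in 23; for a single reaction energy the median shift is 16.4 kcal/mol: at least twice a difference's 1.0 kcal/mol; the accuracy of the harmonic treatment is not what these counts test. This pair: a change of 0.3 kcal/mol in the difference, within the 1.3 kcal/mol that covers eight pairs in ten; the ranking is the same both times: the trifluoromethyl member lies lower in electronic energy and in free energy.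

How often such an estimate holds was counted on some computed cases of the class; for further cases it may hold less often.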